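Start with the dipole, `C/[N:6]=[N+:3](\C)[N-:1]C(=O)C(F)F`: N1 carries the difluoroacetyl group, and N3 and N6 each carry a methyl group. The alkyne, `C[C:4]#[CH:9]`, has a hydrogen on C9 and a methyl group on C4. The reaction as drawn, `C/[N:6]=[N+:3](\C)[N-:1]C(=O)C(F)F.C[C:4]#[CH:9]>>C[N:6]1[N:3](C)[N:1](C(=O)C(F)F)[CH:9]=[C:4]1C`, forms N6-C4 and N1-C9 and closes a five-membered ring. In the second member the alkyne is `N#CC[C:4]#[CH:9]`, with a cyanomethyl group on C4 in place of the methyl group. The change stands right on an atom that gains a bond, and the cyano group sits one saturated carbon away from C4.

The forecaster reasoned that the dipole would push electrons into the alkyne. It thought the cyano group could pull only through the saturated carbon, and it expected that pull to make the alkyne a somewhat better acceptor. The forecaster expected the methylene in between to weaken the pull, so the gap should stay limited. From the structures one would expect the cyanomethyl member to have the lower barrier.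

The level is ωB97M-V/def2-TZVP//B3LYP-D3(BJ)/def2-SVP in the gas phase, the energies are given in electronic energy and a barrier is counted from the separated molecules, unless something else is named. The blind forecast that the cyanomethyl member would have the lower barrier holds: the barrier in electronic energy above the separated molecules at ωB97M-V/def2-TZVP//B3LYP-D3(BJ)/def2-SVP in the gas phase for the cyanomethyl member, 10.3 kcal/mol, is lower than that for the methyl member, 13.9 kcal/mol. Concerning the size of the gap, the blind forecast of 1.5 kcal/mol for the gap by which the cyanomethyl member would lie below the other, both barriers taken in electronic energy above the separated molecules at ωB97M-V/def2-TZVP//B3LYP-D3(BJ)/def2-SVP in the gas phase, came out 2.1 kcal/mol too small. With cyanomethyl on C4 in place of methyl, the barrier in electronic energy above the separated molecules at ωB97M-V/def2-TZVP//B3LYP-D3(BJ)/def2-SVP in the gas phase of the cyanomethyl member lies 3.6 kcal/mol below that of the methyl member.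

Now to the transition state of each member, where the five reacting atoms N6, N3, N1, C9 and C4 form a ring. To keep the terms plain, by bond order is meant the Wiberg bond order in the IAO basis, by charge the IAO charge, at B3LYP-D3(BJ)/def2-SVP. The swapped group stands on C4. The bond to ask about is N6-C4, then N1-C9 on the carbon with the hydrogen. In the optimised structures, N6-C4 at the transition state of the methyl member, 2.17 Å, is longer than N1-C9, 2.12 Å, and N1-C9 at the transition state of the cyanomethyl member, 2.10 Å, is shorter than N6-C4, 2.17 Å. The two members are about the same in the N6-C4 distance, the N1-C9 distance, the charge on N6 and the charge on N1, all at the transition state. On progress, N1-C9 and N6-C4 are about equally far along at the transition state of the methyl member, and at the transition state of the cyanomethyl member, N1-C9 and N6-C4 are about equally far along. The transition state is early in both members.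

The charges on the two alkyne carbons come next. For the carbon that carries the swapped group, the charge on C4 at the transition state of the methyl member, -0.02 e, is more positive than that at the transition state of the cyanomethyl member, -0.05 e. For the carbon at the open end of the triple bond, the charge on C9 at the transition state of the methyl member, -0.19 e, is more negative than that at the transition state of the cyanomethyl member, -0.16 e.

Each member closes to its ring product, `CC1=CN(C(=O)C(F)F)N(C)N1C` and `CN1C(CC#N)=CN(C(=O)C(F)F)N1C`. Between the two ends of the step, the reaction energy in electronic energy between the separate, relaxed molecules of the two sides at ωB97M-V/def2-TZVP//B3LYP-D3(BJ)/def2-SVP in the gas phase for the methyl member, -59.0 kcal/mol, is higher than that for the cyanomethyl member, -65.1 kcal/mol. Finally, the barrier in electronic energy above the separated molecules at B3LYP-D3(BJ)/def2-SVP in the gas phase for the cyanomethyl member, 3.8 kcal/mol, is lower than that for the methyl member, 7.6 kcal/mol.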